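`o1nc(C)c(c1C)-c1ccc2c(c1)[C@:6](C1CCCC1)(C(N2)=O)[N:4]1[CH2:8][C@@H:1]([NH2:2])[CH2:7][CH2:3][CH2:5]1`

A: The part that moves is the saturated ring of N4, C5, C3, C7, C1 and C8 in this molecule: `o1nc(C)c(c1C)-c1ccc2c(c1)[C@:6](C1CCCC1)(C(N2)=O)[N:4]1[CH2:8][C@@H:1]([NH2:2])[CH2:7][CH2:3][CH2:5]1`. N4 is bonded to C6, a ring carbon of the lactam that also carries a cyclopentyl group, and C1 carries the amine N2. The motion is a piperidine ring passing out of its chair.

B: N2 on C1 is axial and C6 on N4 is equatorial in the starting chair. Whether this chair is the lower of the two was not computed.

A: The neural network potential OrbMol v2 provided energies and geometries. The blind forecast came first, from the drawing and the motion.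

B: The forecaster saw a very bulky quaternary carbon, C6, sitting equatorial on N4, which left only the lone pair in the axial position there. N2 on C1 lay syn to that lone pair across C8, and the forecaster judged this cheap, with a usual syn-axial hydrogen missing and an amine hydrogen able to lean weakly toward the lone pair. The start therefore looked like a comfortable chair with no large axial strain to release. The forecaster took the plain carbocycle of the same ring size as the baseline for both the barrier and the twist form. The softer torsions at the nitrogen seemed to pull the barrier down a little, while losing the weak contact between N2 and the lone pair pushed it up a little. Turning the C6 group clear of the ring hydrogens as the torsions around N4 eclipsed seemed to add a modest cost, though the twist form could relieve some crowding already present in the chair. The forecaster concluded that these effects nearly cancelled, leaving both energies near the parent values.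

A: Now the calculation. The two minima are a chair and a twist-boat.

B: The scale is gas-phase electronic energy, from the first minimum. The path climbs to a saddle point 11.1 kcal/mol above the start. The path started from a single starting conformer.

A: For the barrier the forecast was 10.5 kcal/mol, 0.6 kcal/mol too low. The second minimum sits 5.6 kcal/mol above the first. For end minus start the forecast stood at 5.5 kcal/mol, 0.1 kcal/mol too low.

B: The twist-boat then faces a return barrier of 5.5 kcal/mol.

A: The potential was fitted to ωB97M-V in def2-TZVPD. Now the geometry along the path.

B: At the transition state the total pucker of the ring comes to 0.62 Å; it is 0.59 Å in the chair and 0.81 Å in the twist-boat. At the saddle point the sum of the three bond angles at N4 comes to 336°; it is about 340° in the chair and about 340° in the twist-boat.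

A: Other ways out of this chair, and the other chair, were not computed.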